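Take the drawn structures first: `C1C(=O)N[C@H](CSCC[C@@H](C(O)=O)NC(c2ccc(cc2)-[c:3]2[n:5][n:2][c:6](C)[n:10][n:8]2)=O)C1.[CH:4]1CC[CH:9]=1>>[N:2]1=[N:5][C@@:3]2(c3ccc(cc3)C(N[C@H](C(=O)O)CCSC[C@H]3NC(=O)CC3)=O)[N:8]=[N:10][C@@:6]1([C@H:9]1[C@@H:4]2CC1)C`. On the left, the substrate has a six-membered ring with four nitrogen atoms. Its two ring carbons are C3 and C6. C6 bears a methyl group, and C3 bears an aryl group that carries an amide. Beside it stands the cyclobutene, with its double bond between C4 and C9. What do you see on the right? C3-C4 and C6-C9 form, and C4-C9 becomes single. N10-N8 and N5-N2 rise to double bonds.

The reaction is a cycloaddition of an alkene to a tetrazine, as far as the bicycle that still holds nitrogen.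

Now put yourself in the place of somebody with no numbers. The forecaster was given the drawings, the changing bonds, the method and the questions, but no number. How high should the barrier be? The forecaster reasoned that the ring of the cyclobutene would raise the energy of its alkene orbital and ease pyramidalization at C4 and C9. It thought the methyl group on C6 would slightly weaken the electrophilicity of the substrate, and that the amide would help a little. It also expected dispersion attraction between the partners to offset part of the distortion cost. The forecaster concluded that the barrier should be a low one.

And the two forming bonds? The forecaster reasoned that a strongly exothermic step should have an early transition state. It expected both forming bonds to be long there. It reasoned that the methyl-bearing C6 would lose no conjugation on pyramidalizing. It thought that attack at C6 would push electron density toward ring positions that the aryl group at C3 could stabilize. It expected C6-C9 to be the shorter of the two bonds, with C3-C4 the longer.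

So what does the calculation give you? OrbMol v2 (a neural network potential) produced both geometries and energies. The potential was fitted to ωB97M-V/def2-TZVPD. Energies and geometries both carry a correction from a small network trained on related steps at the potential's target DFT level. Values are gas-phase electronic energy, measured from the isolated molecules.

Begin with the two sides of the equation, which carry an energy change of -29.2 kcal/mol between the separate, relaxed molecules of the two sides. How high is the step between them? The two partners face a barrier that comes to 9.1 kcal/mol. The blind forecast of 7.0 kcal/mol for the barrier ended up 2.1 kcal/mol too low. The path started from one starting conformer.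

Next, what do the bonds look like at the transition state? GFN2-xTB provided charges and Wiberg bond orders. The calculation yields C3-C4 with a bond order of 0.27 at the transition state and C6-C9 with a bond order of 0.31. In the cyclobutene part, you find C4-C9 with a bond order of 1.52. Around C3, the ring shows N8-C3 with a bond order of 1.24 and C3-N5 with a bond order of 1.23. Around C6, it shows C6-N10 with a bond order of 1.23 and C6-N2 with a bond order of 1.22. The two nitrogen pairs have N10-N8 with a bond order of 1.53 and N5-N2 with a bond order of 1.55.

Now the lengths. On the product side, you read C3-C4 at 1.55 Å at the end of the path and C6-C9 at 1.54 Å at the product end. Go to the transition state itself. The optimised structure shows a C3-C4 separation of 2.18 Å in the transition state. The forecast of 2.28 Å for C3-C4 was 0.10 Å too long. For the partner bond, the same structure has a C6-C9 length of 2.12 Å in the transition state. The forecast of 2.20 Å for C6-C9 lay 0.08 Å too long.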